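The forecaster could see the drawn structures, the bonds that change, and the method to be used; it saw no energy, no distance and no bond order. The starting material is `C=C(/C(O)=C\O)C(C)C`, with labels `C=[C:6](/[C:9](O)=[CH:3]\[OH:4])[CH:2](C)C`. It carries an isopropyl group through C2 on C6, and an enol hydroxyl, O4 with H4, on C3. The products are propane, `C[CH2:2]C`, and the hydroxy allenyl aldehyde `C=[C:6]=[C:9](O)[CH:3]=[O:4]`. Reading the drawings, C2-H4 forms, while O4-H4 breaks and C2-C6 breaks. C3-O4 rises to a double bond, C9-C3 drops to a single bond, and C9-C6 rises to a double bond. C6 keeps its methylene double bond and becomes the middle carbon of the allene. The reacting atoms H4, O4, C3, C9, C6 and C2 close a ring of six atoms at the transition state.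

The forecaster reasoned that turning the enol into a conjugated aldehyde should help, and that the hydroxyl on C9 should help as well. It thought that the cumulated diene in the product would cost energy, and that cutting a carbon-carbon single bond to a secondary carbon would cost energy too. From this balance the forecaster expected a barrier above that of a plain hydrogen shift but below that of a homolytic cleavage. For the geometry, the forecaster expected the carbon-carbon bond to be clearly stretched at the transition state. It pictured the hydrogen roughly midway between oxygen and carbon, and it reasoned that the hydrogen would stay somewhat nearer the oxygen. The forecaster concluded that the transition state would be central.

Now to the optimised saddle point, starting with the hydrogen on its way to carbon. The new bond to carbon shows a C2-H4 distance of 1.40 Å at the transition state, against a C2-H4 distance of 1.10 Å at the product end of the path. The blind forecast of 1.45 Å for C2-H4 at the transition state is 0.05 Å longer than the calculated value and counts as a hit. On the oxygen side the structure has an O4-H4 distance of 1.26 Å, coming from an O4-H4 distance of 0.97 Å at the reactant end of the path. The bond to the isopropyl carbon starts with a C2-C6 distance of 1.53 Å and reaches a C2-C6 distance of 2.34 Å at the transition state. For this carbon-carbon distance, the forecast of 2.15 Å for C2-C6 is 0.19 Å shorter than the calculated value.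

How far have the bonds come? A word on terms: by bond order is meant the Wiberg bond order in the IAO basis, by charge the IAO charge, at B3LYP-D3(BJ)/def2-SVP. In the calculation, C2-H4 has covered 42% of the way to its product bond order at the transition state, and O4-H4 has covered 53% of the way to its product bond order. For the third bond, C2-C6 has covered 67% of the way to its product bond order. Over all of them, the three forming and breaking bonds have made 54% of their change in bond order on average. As to where the saddle point lies on the path, the blind forecast that the transition state would be central holds: the transition state is central.

The vibration that carries the molecule over the top has a single imaginary frequency of 1819i cm-1. Within it, O4-H4 makes up 52% of the stretching of the three forming and breaking bonds in the imaginary mode, and C2-H4 makes up 48% of the stretching of the three forming and breaking bonds in the imaginary mode.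

That leaves the energies, and the convention comes with them: what follows is electronic energy at ωB97M-V/def2-TZVP on geometries from B3LYP-D3(BJ)/def2-SVP in the gas phase wherever nothing else is named, with each barrier counted from the minimum at the reactant end of the path. The step ends with a reaction energy in electronic energy between the minima at the two ends of the path at ωB97M-V/def2-TZVP//B3LYP-D3(BJ)/def2-SVP in the gas phase that comes to 23.5 kcal/mol. The climb out of the starting enol comes out as an 81.2 kcal/mol barrier in electronic energy above the minimum at the reactant end of the path at ωB97M-V/def2-TZVP//B3LYP-D3(BJ)/def2-SVP in the gas phase. The blind forecast of 47.0 kcal/mol for the barrier in electronic energy above the minimum at the reactant end of the path at ωB97M-V/def2-TZVP//B3LYP-D3(BJ)/def2-SVP in the gas phase lies 34.2 kcal/mol under the calculated value.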